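Notes to self, reading off the groups at the reacting atoms as drawn: `N#CC[N:8]=[N+:9]=[N-:7].C[C:1]#[C:2]C=O>>C[c:1]1[n:8](CC#N)[n:9][n:7][c:2]1C=O`. The step drawn here, read from left to right, is a 1,3-dipolar cycloaddition of an azide to an alkyne. In the azide, the methylene carbon of the cyanomethyl group sits on N8; N9 is the central nitrogen with the formal plus charge, and N7 is the terminal nitrogen with the formal minus charge. The other molecule is an alkyne that bears an aldehyde: C1 carries a methyl group, C2 carries the formyl group, and C1-C2 is the triple bond between them. Two bonds form, N8-C1 and N7-C2. N8-C1 joins the nitrogen carrying the cyanomethyl group to the carbon carrying the methyl group, while N7-C2 joins the terminal nitrogen to the carbon carrying the formyl group. At the saddle point the reacting atoms form a ring of five atoms. The product is a triazole with no formal charges. N8-N9 and N9-N7, both drawn double in the azide, are ring bonds of the triazole, and C1-C2 is a ring bond there too. The structures are the gas-phase ones throughout, and a solvent model is laid on them in single-point calculations; each barrier stands above the separated molecules; one level serves throughout, B3LYP-D3(BJ)/def2-SVP, and the energies are electronic. For this step the calculation gives a barrier of 12.7 kcal/mol in the gas phase and of 13.7 kcal/mol in a conductor-like polarizable continuum model of acetonitrile: a change of +1.0 kcal/mol. With 486 steps of this class counted, the median shift of the barrier is +2.0 kcal/mol; eight of ten lie between +1.0 kcal/mol and +3.1 kcal/mol; this step, itself counted, lies at the lower edge of that span. When a further step of the class is taken up, to get the barrier in the conductor-like model of acetonitrile, add 2.0 kcal/mol to the one in the gas phase, the margin being 1.1 kcal/mol (so far does the span reach from its median); the margin speaks of the shift alone and leaves open whether the continuum model is right; the margin of this class is larger than half of its median shift (1.1 kcal/mol against 2.0 kcal/mol): in eight of ten counted steps the barrier shifts the same way, by +1.0 kcal/mol at one end and +3.1 kcal/mol at the other. This step's barrier by the rule is 12.7 kcal/mol plus 2.0 kcal/mol, which is 14.7 kcal/mol; the barrier computed in the conductor-like model of acetonitrile is 13.7 kcal/mol, and that leaves 1.0 kcal/mol, inside the margin; the barrier in the gas phase, left as it is, lies just as far from the value computed in the conductor-like model of acetonitrile, 1.0 kcal/mol.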